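`C[CH2:5][OH:9].FC(F)(F)[C:8](c1ccoc1)=[O:3]>>C[CH:5]=[O:9].FC(F)(F)[C@H:8](c1ccoc1)[OH:3]`

`C[CH2:5][OH:9].FC(F)(F)[C:8](C1OCCO1)=[O:3]>>C[CH:5]=[O:9].FC(F)(F)[C@H:8](C1OCCO1)[OH:3]`

As drawn, from left to right, either reaction is an uncatalysed transfer of two hydrogens from an alcohol to a carbonyl group.

Common to the 3-furyl member and the 1,3-dioxolan-2-yl member are the alcohol, ethanol, with its carbinol carbon C5 and hydroxyl oxygen O9, and a trifluoromethyl ketone with carbonyl carbon C8 and carbonyl oxygen O3. In both reactions, H5-C5 and O9-H9 break, and H5-C8 and H9-O3 form. C5-O9 rises to a double bond, and C8-O3 drops to a single bond. One product of each reaction is acetaldehyde. The other is a secondary alcohol in which C8 carries the former H5, the hydroxyl group made up of O3 and the former H9, the trifluoromethyl group and one further substituent. That substituent is the one group changed. In the 3-furyl member it is a furan ring of five atoms, one of them oxygen, joined to C8 through a ring carbon that is not bonded to the ring oxygen. In the 1,3-dioxolan-2-yl member it is a saturated five-membered ring with two oxygens, joined to C8 through the ring carbon between them. In each member the group sits directly on C8, an atom that gains a bond, and no bond of either ring forms or breaks.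

Both kinds of energy rest on the geometries computed at B3LYP-D3(BJ)/def2-SVP, and the harmonic frequencies are computed there too; a barrier means, for both members, the height above the separated molecules; the level and the medium stay the same throughout: B3LYP-D3(BJ)/def2-SVP, in the gas phase; two barriers that lie 1.0 kcal/mol or less apart count as too close to call; 298.15 K and 1 atm, ideal gas, are the conditions of the free energies; two freely moving molecules have become one body at the saddle point, which trades translation and rotation for vibration, and the free energy counts this trade where the electronic energy does not.

In electronic energy, the 3-furyl member has a barrier of 18.4 kcal/mol and the 1,3-dioxolan-2-yl member one of 10.0 kcal/mol: the two lie 8.4 kcal/mol apart, and the 1,3-dioxolan-2-yl member has the lower barrier.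

In free energy the calculation gives 27.8 kcal/mol for the 3-furyl member and 20.2 kcal/mol for the 1,3-dioxolan-2-yl member; between the two lies a gap of 7.6 kcal/mol, the 1,3-dioxolan-2-yl member being the lower.

From electronic energy to free energy the 3-furyl member's barrier moves by +9.4 kcal/mol and the 1,3-dioxolan-2-yl member's by +10.2 kcal/mol; taken as the 1,3-dioxolan-2-yl member's barrier less the 3-furyl member's, the gap is -8.4 kcal/mol in electronic energy and -7.6 kcal/mol in free energy, a move of 0.8 kcal/mol.

With 251 pairs of 227 reactions of this class counted, by size, the median move is 9.8 kcal/mol for a barrier and 0.5 kcal/mol for a gap, and eight gaps of ten move by 0.9 kcal/mol or less; of the 135 pairs whose gap is called in electronic energy, the order in free energy is the same in 109, the reverse in none and too close to call in 26; this pair is one of those counted.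

When a further pair of the class is taken up, the estimate of the gap in free energy is the gap in electronic energy, to within 0.9 kcal/mol in eight cases of ten; a barrier by itself moves by 9.8 kcal/mol in the median, at least twice as far as a gap (0.5 kcal/mol); how true the harmonic treatment is lies outside these numbers.

With 0.8 kcal/mol, the move of this pair's gap lies within the allowance of 0.9 kcal/mol; the order of the two holds, with the 1,3-dioxolan-2-yl member the lower in electronic energy as in free energy.

How often such an estimate holds was counted on some computed cases of the class; for further cases it may hold less often.

Outside that comparison, on the same geometries, the more reliable ωB97M-V/def2-TZVP gives electronic barriers of 27.4 kcal/mol for the 3-furyl member and 20.1 kcal/mol for the 1,3-dioxolan-2-yl member.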